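`C[N+:4](=[CH2:2])[CH2-:3].C[C:8]#[C:7]CC#N>>C[N:4]1[CH2:2][C:8](C)=[C:7](CC#N)[CH2:3]1`

`C=C/[CH:2]=[N+:4](\C)[CH2-:3].C[C:8]#[C:7]CC#N>>C=C[C@H:2]1[N:4](C)[CH2:3][C:7](CC#N)=[C:8]1C`

The pair shown is made of two reactions of a single class: each time, from left to right as drawn, a 1,3-dipolar cycloaddition of an azomethine ylide to an alkyne.

One substituent separates the two structures: where the hydrogen member has one of the two hydrogens on C2, the vinyl member has a vinyl group. On the left-hand side of each reaction stand two molecules. One is the ylide, an open chain of C2, N4 and C3, with a methyl group on N4, a double bond C2-N4, a formal positive charge on N4 and a formal negative charge on C3. The other is the alkyne, whose triple bond C8-C7 carries a methyl group on C8 and a cyanomethyl group on C7. On the right-hand side stands one uncharged molecule with a ring of five atoms: N4, C2, C8, C7 and C3. In both members, the right-hand side has two bonds that the left-hand side lacks: C2-C8 forms and C3-C7 forms. C2-N4 drops to a single bond, and the triple bond C8-C7 becomes a double bond. The changed group stands directly on C2 on each side, an atom whose bonds change: in the ylide, C2 is the carbon doubly bonded to N4; in the product, it is the ring carbon bonded to N4 and C8.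

Neither the kind of energy nor the medium changes: each number is an electronic reaction energy in the gas phase; structures are not part of the comparison: reactants and products are those optimised at B3LYP-D3(BJ)/def2-SVP for both levels; one definition serves both members: right-hand side less left-hand side, taken between the separate, relaxed molecules of the two sides; reaction energies are ranked with their signs, the more negative being the lower, and not ranked at 1.0 kcal/mol or less apart.

For the reaction energy at B3LYP-D3(BJ)/def2-SVP the calculation returns -86.5 kcal/mol for the hydrogen member and -78.6 kcal/mol for the vinyl member; the hydrogen member's reaction energy is the lower of the two, by 7.9 kcal/mol.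

At B3LYP-D3(BJ)/def2-TZVP the reaction energy of the hydrogen member is -79.1 kcal/mol and that of the vinyl member -71.8 kcal/mol: a difference of 7.3 kcal/mol, and the hydrogen member lies lower.

The difference, the vinyl member's reaction energy less the hydrogen member's, is itself a reaction energy: that of a formal exchange, the vinyl member's reaction run forwards and the hydrogen member's run backwards.

The step from B3LYP-D3(BJ)/def2-SVP to B3LYP-D3(BJ)/def2-TZVP changes the reaction energy of the hydrogen member by +7.4 kcal/mol and that of the vinyl member by +6.8 kcal/mol: the difference goes from +7.9 kcal/mol to +7.3 kcal/mol, a change of 0.6 kcal/mol.

For this class the count runs over 876 pairs, which draw on 582 reactions: by size, reaction energies shift by 7.4 kcal/mol in the median and differences change by 0.4 kcal/mol; eight in ten differences change by no more than 0.9 kcal/mol; of 763 pairs with a lower member at B3LYP-D3(BJ)/def2-SVP, that member is still the lower at B3LYP-D3(BJ)/def2-TZVP in 738, the other one in none, and the call is too close in 25; this pair is one of the pairs counted for the class.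

On a further pair from this class, the difference at B3LYP-D3(BJ)/def2-TZVP can be put equal to the one at B3LYP-D3(BJ)/def2-SVP, a rule that is off by 0.9 kcal/mol or less eight times out of ten; the ranking is kept in 738 of 763 ranked pairs; single reaction energies are shifted at least twice as much, 7.4 kcal/mol against 0.4 kcal/mol in the median; what is measured is the change of level, not the error of either level.

Carried over unchanged, this pair's difference would be off by 0.6 kcal/mol, within the 0.9 kcal/mol allowed; at B3LYP-D3(BJ)/def2-SVP as at B3LYP-D3(BJ)/def2-TZVP, the lower reaction energy belongs to the hydrogen member.

How often such an estimate holds was counted on some computed cases of the class; for further cases it may hold less often.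

On the same geometries the more reliable ωB97M-V/def2-TZVP gives reaction energies of -88.4 kcal/mol for the hydrogen member and -84.9 kcal/mol for the vinyl member.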